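How high is the barrier of the step `Fc1cccc([N:2]=[N+:5]=[N-:8])c1.C[C:9](C(=O)C(F)(F)F)=[CH2:3]>>C[C@:9]1(C(=O)C(F)(F)F)[N:8]=[N:5][N:2](c2cccc(F)c2)[CH2:3]1`, how long are its two forming bonds at the transition state, and where on the path does that transition state stand?

The forecaster reasoned that the trifluoromethyl ketone would act as a strong acceptor on the double bond and pull its empty orbital down. The step drawn here, read from left to right, is a 1,3-dipolar cycloaddition of an azide to an alkene. Partner A is `[N-:8]=[N+:5]=[N:2]c1cccc(F)c1`, which bears N2, N5 and N8, and partner B is `[CH2:3]=[C:9](C)C(=O)C(F)(F)F`, which bears C3 and C9.

The drawn structures fix the atoms. N2 is the azide nitrogen that carries the fluorinated aryl ring, and N8 is the terminal nitrogen. C3 is the methylene end of the double bond, while C9 carries the methyl group and the trifluoromethyl ketone group. Two bonds form, N2-C3 and N8-C9. The product holds them in a five-membered ring.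

The forecaster reasoned that partner A would donate from its filled orbital into the lowered empty orbital of partner B. The forecaster argued that bringing two molecules together would cost entropy. That cost was thought to weigh on the free-energy barrier even with the ketone in place. With two groups on C9, that carbon should be less ready to bond than the unsubstituted C3. The forecaster expected N2-C3 to be noticeably more advanced at the transition state and N8-C9 to be considerably longer. The forecaster concluded that one bond well under way and one still far from formed would make the transition state central.

Now the calculation, beginning with the energy. The path has a single stage. Unless something else is named, barriers are counted from the separated molecules and given in free energy (harmonic, 1 atm), in the gas phase, at PBE0-D3(BJ)/def2-TZVP//B3LYP-D3(BJ)/def2-SVP. The electronic climb to the saddle point comes apart into its contributions: the 20.7 kcal/mol of electronic energy to distort partner A, the 7.9 kcal/mol of electronic energy to distort partner B and the electronic interaction energy of -18.7 kcal/mol between them add up to the barrier of 9.9 kcal/mol in electronic energy above the separated molecules at B3LYP-D3(BJ)/def2-SVP in the gas phase. Turning to free energy, level after level on the same structures (the saddle point and the minima on both sides, from B3LYP-D3(BJ)/def2-SVP), the barrier in free energy (harmonic, 1 atm) above the separated molecules in the gas phase reads 24.0 kcal/mol at B3LYP-D3(BJ)/def2-SVP, 28.6 kcal/mol at M06-2X/6-311+G(d,p), 27.0 kcal/mol at M06-2X/6-31G(d), 32.9 kcal/mol at ωB97X-D/def2-TZVP and 27.9 kcal/mol at PBE0-D3(BJ)/def2-TZVP. On the height of the step, the blind forecast of 27.0 kcal/mol for the barrier in free energy (harmonic, 1 atm) above the separated molecules at PBE0-D3(BJ)/def2-TZVP//B3LYP-D3(BJ)/def2-SVP in the gas phase turned out 0.9 kcal/mol too low, which counts as a hit. The step as a whole comes with a -9.0 kcal/mol reaction energy in free energy (harmonic, 1 atm) between the separate, relaxed molecules of the two sides at PBE0-D3(BJ)/def2-TZVP//B3LYP-D3(BJ)/def2-SVP in the gas phase.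

The geometry of the saddle point comes next. The optimised structure has N2-C3 measuring 2.01 Å at the transition state. The forecast of 2.10 Å for N2-C3 turned out 0.09 Å too long, which counts as a hit. The other forming bond appears as N8-C9 measuring 2.25 Å. The forecast of 2.38 Å for N8-C9 turned out 0.13 Å too long, which counts as a hit. For comparison, the finished ring has N2-C3 measuring 1.46 Å at the product end of the path and N8-C9 measuring 1.51 Å.

Bond orders complete the answer: by bond order is meant the Wiberg bond order in the IAO basis, by charge the IAO charge, at B3LYP-D3(BJ)/def2-SVP. The new bonds carry a bond order of 0.41 for N2-C3 at the transition state and a bond order of 0.29 for N8-C9. The bonds of the starting molecules show a bond order of 1.37 for N2-N5, a bond order of 1.43 for C3-C9 and a bond order of 2.14 for N8-N5. N2-C3 stands at 42% of its change in bond order, and N8-C9 stands at 31% of its change in bond order. On average the two forming bonds stand at 37% of their change in bond order. The pair also gives a synchronicity of 0.85 at the transition state. As for the place of the saddle point on the path, the blind forecast that the transition state would be central does not hold: the saddle point is early.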